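The alkene `COC(=O)[C:10]1=[CH:1]CCCC1=O` carries its double bond between C10 and C1. C10 bears the ester group and stands next to the ring ketone, while C1 bears one hydrogen and a ring methylene. Its ring has six atoms.

The peracid `C[C:5](=[O:7])[O:6][OH:2]` has O2 at its end. O2 bears H2 and is bonded to O6, and O6 is bonded to the carbonyl carbon C5, whose carbonyl oxygen is O7.

What has to change between these two molecules? The step as drawn is `COC(=O)[C:10]1=[CH:1]CCCC1=O.C[C:5](=[O:7])[O:6][OH:2]>>COC(=O)[C@@:10]12C(=O)CCC[C@@H:1]1[O:2]2.C[C:5]([OH:7])=[O:6]`.

The step drawn here, read from left to right, is an epoxidation of an alkene by a peracid (the Prilezhaev reaction).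

Reading the two sides, C10-O2 forms, C1-O2 forms, O2-O6 breaks, O2-H2 breaks and H2-O7 forms. C10-C1 drops to a single bond, O6-C5 rises to a double bond and C5-O7 drops to a single bond. The product `COC(=O)[C@:10]12[O:2][C@H:1]1CCCC2=O` holds a three-membered ring of two carbons and one oxygen, and `C[C:5]([OH:7])=[O:6]` carries the former H2 on O7.

How high is the barrier of this step? The saddle point of the calculation is s-cis: the non-reacting exocyclic carbonyl group on C10 has its oxygen on the same side of its bond to C10 as the double bond C10-C1.

Unless something else is named, an energy here is an electronic energy at ωB97M-V/def2-TZVP on geometries from B3LYP-D3(BJ)/def2-SVP in the gas phase and a barrier is counted from the separated molecules. For this saddle point the calculation gives a barrier of 27.5 kcal/mol at ωB97M-V/def2-TZVP//B3LYP-D3(BJ)/def2-SVP in the gas phase, in electronic energy, above the separated molecules.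

Is that the only place to start the count? The minimum at the reactant end of the path is the complex of the two molecules, and the same saddle point carries a barrier of 37.4 kcal/mol at ωB97M-V/def2-TZVP//B3LYP-D3(BJ)/def2-SVP in the gas phase, in electronic energy, above the complex of the two partners. How far apart do the two zeros lie on the energies of the optimisation itself? Counted from the complex of the two partners the barrier in electronic energy at B3LYP-D3(BJ)/def2-SVP in the gas phase is 15.5 kcal/mol higher than counted from the separated molecules. Keep basis-set superposition in mind: with a double-zeta basis, partners that sit close use each other's basis functions, so the complex and the saddle point both come out a few kcal/mol too low relative to the separated molecules.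

What happens when the structures stay as they are and only the energy method changes? With the saddle point and the minima on both sides kept as optimised at B3LYP-D3(BJ)/def2-SVP, the barrier in electronic energy above the separated molecules in the gas phase comes to 14.1 kcal/mol at B3LYP-D3(BJ)/def2-SVP, 19.1 kcal/mol at B3LYP/6-31G(d), 24.6 kcal/mol at ωB97X-D/6-311+G(d,p) and 27.5 kcal/mol at ωB97M-V/def2-TZVP.

How does each of these compare with the method of the optimisation? In electronic energy in the gas phase, the change from B3LYP-D3(BJ)/def2-SVP to B3LYP/6-31G(d)//B3LYP-D3(BJ)/def2-SVP raises the barrier, counted from the separated molecules, by 5.0 kcal/mol. Against the same reference, in electronic energy in the gas phase, the change from B3LYP-D3(BJ)/def2-SVP to ωB97X-D/6-311+G(d,p)//B3LYP-D3(BJ)/def2-SVP raises the barrier, counted from the separated molecules, by 10.5 kcal/mol.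

What does a surrounding continuum do to the count? The barrier, counted from the separated molecules, rises by 1.8 kcal/mol on the way from the gas phase into a conductor-like polarizable continuum model of acetonitrile, at B3LYP-D3(BJ)/def2-SVP, in electronic energy. With a second model, the barrier, counted from the separated molecules, rises by 2.4 kcal/mol on the way from the gas phase into the SMD (solvation model based on density) continuum model of acetonitrile, at B3LYP-D3(BJ)/def2-SVP, in electronic energy. With another medium, the barrier, counted from the separated molecules, rises by 1.9 kcal/mol on the way from the gas phase into the SMD (solvation model based on density) continuum model of toluene, at B3LYP-D3(BJ)/def2-SVP, in electronic energy.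

Where does the step lead?

The path has a reaction energy of -40.3 kcal/mol at B3LYP-D3(BJ)/def2-SVP in the gas phase, in electronic energy, between the minima at the two ends of the path.

The path also has a reaction energy of -43.9 kcal/mol at ωB97M-V/def2-TZVP//B3LYP-D3(BJ)/def2-SVP in the gas phase, in electronic energy, between the minima at the two ends of the path.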